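`O=[N+]([O-])c1cccc([C:4]2=[CH:6][CH:9]=[CH:5][CH2:3][S:1](=O)(=O)[CH2:7]2)c1`

Notes to self, on the sulfone ring. S1 carries two oxo oxygens and is bonded to two methylene carbons, C3 and C7. C3 is bonded to C5, a carbon of the C5-C9 double bond. C7 is bonded to C4, which holds the meta-nitrophenyl group and is a carbon of the C4-C6 double bond. The ring as drawn has seven members, one sulfur and six carbons.

The step as drawn: `O=[N+]([O-])c1cccc([C:4]2=[CH:6][CH:9]=[CH:5][CH2:3][S:1](=O)(=O)[CH2:7]2)c1>>O=[N+]([O-])c1cccc([C:4](/[CH:6]=[CH:9]\[CH:5]=[CH2:3])=[CH2:7])c1.O=[S:1]=O`

Reading the two sides, C3-S1 and C7-S1 break. C3-C5 rises to a double bond, and so do C9-C6 and C4-C7, while C5-C9 and C6-C4 each drop to a single bond. The step drawn here, read from left to right, is a cheletropic loss of sulfur dioxide from a 2,7-dihydrothiepine 1,1-dioxide to a hexa-1,3,5-triene whose middle double bond is cis along the chain.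

How high is the saddle point on the way from one side to the other? What happens to that number once the kind of energy changes, and once the method changes on the same geometries?

For the reference point: the level is ωB97M-V/def2-TZVP//B3LYP-D3(BJ)/def2-SVP in the gas phase and the energies are given in electronic energy, unless something else is named; a barrier is counted from the reactant at its lowest located minimum. The step faces a 38.2 kcal/mol barrier in electronic energy above the reactant at its lowest located minimum at ωB97M-V/def2-TZVP//B3LYP-D3(BJ)/def2-SVP in the gas phase.

Now up the ladder of energy kinds, one rung at a time. The zero-point rung holds a 35.5 kcal/mol barrier in electronic energy with zero-point energy above the reactant at its lowest located minimum at ωB97M-V/def2-TZVP//B3LYP-D3(BJ)/def2-SVP in the gas phase. The next rung holds a 36.1 kcal/mol barrier in enthalpy above the reactant at its lowest located minimum at ωB97M-V/def2-TZVP//B3LYP-D3(BJ)/def2-SVP in the gas phase.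

The top rung is the quantity a rate expression takes, the difference between saddle point and reactant with all thermal terms counted.

The step carries a 34.2 kcal/mol barrier in free energy (harmonic, 1 atm) above the reactant at its lowest located minimum at ωB97M-V/def2-TZVP//B3LYP-D3(BJ)/def2-SVP in the gas phase. Swapping the treatment of the soft vibrations leaves it with a 34.6 kcal/mol barrier in free energy (low modes after Grimme, 1 atm) above the reactant at its lowest located minimum at ωB97M-V/def2-TZVP//B3LYP-D3(BJ)/def2-SVP in the gas phase. The standard state comes last, with a 34.2 kcal/mol barrier in free energy (harmonic, 1 M) above the reactant at its lowest located minimum at ωB97M-V/def2-TZVP//B3LYP-D3(BJ)/def2-SVP in the gas phase and a 34.6 kcal/mol barrier in free energy (low modes after Grimme, 1 M) above the reactant at its lowest located minimum at ωB97M-V/def2-TZVP//B3LYP-D3(BJ)/def2-SVP in the gas phase.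

The same comparison exists at the level of the geometry itself. Going from electronic energy to free energy (harmonic, 1 atm) at B3LYP-D3(BJ)/def2-SVP in the gas phase lowers the barrier, counted from the reactant at its lowest located minimum, by 4.0 kcal/mol.

Next, hold the structures fixed and change only the method. With the saddle point and the minima on both sides kept as optimised at B3LYP-D3(BJ)/def2-SVP, the barrier in electronic energy above the reactant at its lowest located minimum in the gas phase comes to 21.2 kcal/mol at B3LYP-D3(BJ)/def2-SVP, 22.1 kcal/mol at B3LYP/6-31G(d), 26.2 kcal/mol at B3LYP-D3(BJ)/def2-TZVP, 32.0 kcal/mol at M06-2X/6-311+G(d,p) and 38.2 kcal/mol at ωB97M-V/def2-TZVP.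

Taking the shifts one at a time, going from B3LYP-D3(BJ)/def2-SVP to B3LYP/6-31G(d)//B3LYP-D3(BJ)/def2-SVP, in electronic energy in the gas phase, moves the barrier, counted from the reactant at its lowest located minimum, by 0.9 kcal/mol, which counts as about the same. Next, going from B3LYP-D3(BJ)/def2-SVP to B3LYP-D3(BJ)/def2-TZVP//B3LYP-D3(BJ)/def2-SVP, in electronic energy in the gas phase, raises the barrier, counted from the reactant at its lowest located minimum, by 5.0 kcal/mol. Then, going from B3LYP-D3(BJ)/def2-SVP to M06-2X/6-311+G(d,p)//B3LYP-D3(BJ)/def2-SVP, in electronic energy in the gas phase, raises the barrier, counted from the reactant at its lowest located minimum, by 10.8 kcal/mol.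

Where does the step lead? The path shows a reaction energy in electronic energy between the minima at the two ends of the path at B3LYP-D3(BJ)/def2-SVP in the gas phase that comes to 12.3 kcal/mol. The step closes with a reaction energy in electronic energy between the minima at the two ends of the path at ωB97M-V/def2-TZVP//B3LYP-D3(BJ)/def2-SVP in the gas phase that comes to 21.8 kcal/mol.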